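`Br/[CH:1]=[CH:3]/[CH:8]=[CH2:2].c1cc(C[CH:9]=[O:7])ccn1`

Note for later: one saddle point, several levels. Bromine sits on C1 of `Br/[CH:1]=[CH:3]/[CH:8]=[CH2:2]`, with C3 next to it, and C2 at the far end is a bare methylene end. In `c1cc(C[CH:9]=[O:7])ccn1`, C9 is the aldehyde carbon bonded to O7, and C9 also carries a methylene group that links it to a pyridine ring, at the ring carbon opposite the nitrogen. The whole step as drawn is `Br/[CH:1]=[CH:3]/[CH:8]=[CH2:2].c1cc(C[CH:9]=[O:7])ccn1>>Br[C@@H:1]1[CH:3]=[CH:8][CH2:2][O:7][C@H:9]1Cc1ccncc1`.

C1-C9 and C2-O7 are the two new bonds, and they close the six-membered ring of the product. C3-C8 rises to a double bond. C1-C3, C8-C2 and C9-O7 each drop to a single bond. As drawn, from left to right, this step is a hetero-Diels-Alder reaction of a diene with a heterodienophile.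

The saddle point and the minima on both sides were optimised at B3LYP-D3(BJ)/def2-SVP, and every other level here is a single point on those geometries. At the saddle point the reacting atoms form a ring of six atoms, and the shape is exo. With the structures held fixed, how far does the barrier shift from level to level? And what happens to the reaction energy?

Here the level is B3LYP-D3(BJ)/def2-SVP in the gas phase, energies are told in electronic energy and a barrier is measured from the separated molecules, save where something else is named. Start with the dispersion term on its own: at B3LYP-D3(BJ)/def2-SVP, in electronic energy, the D3(BJ) dispersion term lowers the barrier, counted from the separated molecules, by 11.8 kcal/mol. Swapping the functional and keeping the basis set, from B3LYP-D3(BJ)/def2-SVP to PBE0-D3(BJ)/def2-SVP//B3LYP-D3(BJ)/def2-SVP the barrier, counted from the separated molecules, falls by 1.4 kcal/mol; both barriers are in electronic energy in the gas phase. One more functional on that same basis set: from B3LYP-D3(BJ)/def2-SVP to ωB97X-D/def2-SVP//B3LYP-D3(BJ)/def2-SVP the barrier, counted from the separated molecules, rises by 4.1 kcal/mol; both barriers are in electronic energy in the gas phase. Now functional and basis set both differ: from B3LYP-D3(BJ)/def2-SVP to M06-2X/def2-TZVP//B3LYP-D3(BJ)/def2-SVP the barrier, counted from the separated molecules, rises by 6.4 kcal/mol; both barriers are in electronic energy in the gas phase.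

Now the barriers themselves, in the same order. The reference point for all of this is a 17.0 kcal/mol barrier in electronic energy above the separated molecules at B3LYP-D3(BJ)/def2-SVP in the gas phase. Next comes a 28.8 kcal/mol barrier in electronic energy above the separated molecules at B3LYP/def2-SVP//B3LYP-D3(BJ)/def2-SVP in the gas phase. The calculation then has a 15.6 kcal/mol barrier in electronic energy above the separated molecules at PBE0-D3(BJ)/def2-SVP//B3LYP-D3(BJ)/def2-SVP in the gas phase. After that stands a 21.1 kcal/mol barrier in electronic energy above the separated molecules at ωB97X-D/def2-SVP//B3LYP-D3(BJ)/def2-SVP in the gas phase. Closing the set is a 23.4 kcal/mol barrier in electronic energy above the separated molecules at M06-2X/def2-TZVP//B3LYP-D3(BJ)/def2-SVP in the gas phase.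

Same walk for the two ends of the step, from the reactants to the ring. Here the starting entry is a reaction energy of -31.1 kcal/mol in electronic energy between the separate, relaxed molecules of the two sides at B3LYP-D3(BJ)/def2-SVP in the gas phase. Next comes a reaction energy of -21.6 kcal/mol in electronic energy between the separate, relaxed molecules of the two sides at B3LYP/def2-SVP//B3LYP-D3(BJ)/def2-SVP in the gas phase. Then there is a reaction energy of -38.7 kcal/mol in electronic energy between the separate, relaxed molecules of the two sides at PBE0-D3(BJ)/def2-SVP//B3LYP-D3(BJ)/def2-SVP in the gas phase. After that stands a reaction energy of -35.4 kcal/mol in electronic energy between the separate, relaxed molecules of the two sides at ωB97X-D/def2-SVP//B3LYP-D3(BJ)/def2-SVP in the gas phase. The set closes with a reaction energy of -31.6 kcal/mol in electronic energy between the separate, relaxed molecules of the two sides at M06-2X/def2-TZVP//B3LYP-D3(BJ)/def2-SVP in the gas phase.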